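What barrier does the step `[CH:8]#[N+:7][CH2-:5].COc1ccc(C[C:4]#[CH:1])cc1>>COc1ccc(C[C:4]2=[CH:1][CH2:5][N:7]=[CH:8]2)cc1` show in two kinds of calculation on one set of geometries, and what does its class leave to allow for on a next step? The step drawn here, read from left to right, is a 1,3-dipolar cycloaddition of a nitrile ylide to an alkyne. Two bonds form, C8-C4 and C5-C1, and none breaks. C4-C1 is a triple bond in the alkyne and a double bond in the product. The ylide is a chain of three heavy atoms, C8, N7 and C5. C8 is a terminal carbon that bears one hydrogen and has a triple bond to N7. N7 carries the formal positive charge and has a single bond to C5. C5 is a methylene end with two hydrogens and the formal negative charge. The alkyne is terminal. C1 bears one hydrogen, and C4 bears a methylene group that links it to a benzene ring with a methoxy group in the para position. Across the two molecules, C8 pairs with the substituted alkyne carbon C4, and C5 pairs with the hydrogen-bearing C1. New in the product is a five-membered ring of C4, C1, C5, N7 and C8, which carries no formal charge. In this ring C4 holds the para-methoxybenzyl group, C1 and C8 hold one hydrogen each, C5 is a methylene group, and N7 has a double bond to C8. Both barriers are electronic energies in the gas phase, counted from the separated molecules, on geometries from B3LYP-D3(BJ)/def2-SVP. From B3LYP/def2-SVP to B3LYP-D3(BJ)/def2-SVP this step's barrier goes from 12.3 kcal/mol to 6.1 kcal/mol: by -6.2 kcal/mol. The 31 steps of its class computed alike show -6.4 kcal/mol in the median for that change, eight of ten between -11.5 kcal/mol and -5.6 kcal/mol: this step lies inside that span. The barrier at B3LYP/def2-SVP with the class's median added came within 5.1 kcal/mol of the barrier at B3LYP-D3(BJ)/def2-SVP in eight of ten or more of these steps: allow for as much on a next step of the class. For this step too the sum came within the allowance: 5.9 kcal/mol, 0.2 kcal/mol from its barrier at B3LYP-D3(BJ)/def2-SVP; without the median added the miss is 6.2 kcal/mol; this step is one of the 31 steps counted.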